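In the step `C/[CH:4]=[C:9](\N)[CH:5]=O>>C[CH:4]1[C:5](=O)[CH:9]1N`, C4 carries a methyl group and one hydrogen, while C9 carries an amino group and the formyl carbon C5. The steps classed with this one are steps that start from one molecule, taken from a public data set and computed anew; they share one pattern of bonds with it: a carbon-carbon bond forms, a carbon-hydrogen bond forms, a carbon-hydrogen bond breaks and a carbon-carbon double bond becomes a single bond. In the steps of one class the same bonds change and the same ones share an atom; the members have at most 9 non-hydrogen atoms. The reactant is an open-chain aldehyde that holds no ring, and the product is an isomer of it. A carbon-carbon double bond joins C4 to C9, which puts the amino group on the alkene carbon next to the carbonyl carbon. C5 bears the carbonyl oxygen and the aldehyde hydrogen H5, the one hydrogen among the reacting atoms. C4 and C5 are not bonded in the reactant, and C9 stands between them. Two bonds form in the step: C5-C4 closes between these two carbons, and C9-H5 gives the aldehyde hydrogen a new partner on the neighbouring carbon. One bond breaks, C5-H5, and C9-C4 drops to a single bond. At the saddle point the reacting atoms C4, C5, C9 and H5 form a ring of four atoms. The product is a cyclopropanone, and what is new in it is a three-membered ring of C4, C5 and C9: C5 is a ketone carbon bearing its oxygen, C9 bears the amino group and the former H5, and C4 bears the methyl group and its hydrogen. One level throughout, B3LYP-D3(BJ)/def2-SVP, gas phase, geometries and harmonic frequencies included; in this class one molecule passes through the saddle point; each barrier is taken from the minimum at the reactant end of the path. A barrier with zero-point energy is the electronic barrier plus the change in the energy that vibrations retain at absolute zero. -2.8 kcal/mol: that is the correction of this step, whose barrier is 80.4 kcal/mol in electronic energy and 77.6 kcal/mol with zero-point energy. 53 of this class's steps give a median correction of -3.5 kcal/mol; their middle four fifths span -4.1 kcal/mol to -2.7 kcal/mol; the step told here lies inside that range. On a further step of the class take 3.5 kcal/mol off the electronic barrier and keep a margin of 0.8 kcal/mol: that held in at least four of five counted steps. For this step the median correction gives 76.9 kcal/mol, the computed barrier 77.6 kcal/mol: a gap of 0.7 kcal/mol, inside the margin.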